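Read from the drawing, `[CH:2]#[N+:5][CH2-:6].O=C(C(F)(F)F)[C:7]1=[CH:1]CCC1>>O=C(C(F)(F)F)[C@:7]12CCC[C@H:1]1[CH:2]=[N:5][CH2:6]2` places a carbonyl group on C7, and the carbonyl carbon in turn bears a trifluoromethyl group. C1, the other alkene carbon, carries one hydrogen. The alkene belongs to a five-membered ring. At the other reacting ends, C2 carries one hydrogen and C6 carries two. Partner A is `[CH:2]#[N+:5][CH2-:6]`, which bears C2, N5 and C6, and partner B is `O=C([C:7]1=[CH:1]CCC1)C(F)(F)F`, which bears C1 and C7. The step drawn here, read from left to right, is a 1,3-dipolar cycloaddition of a nitrile ylide to an alkene.

Two bonds form, C2-C1 and C6-C7, and they close a second ring on the first. C1-C7 drops to a single bond, and C2-N5 drops from a triple to a double bond. What the drawing leaves open concerns the path between these two ends. The charges are IAO charges and the bond orders are of Wiberg's kind, in the IAO basis, at B3LYP-D3(BJ)/def2-SVP. How far apart do the reacting atoms stand at the saddle point, and how far has each new bond come there?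

The transition state has the s-cis shape, with the carbonyl oxygen on the same side of its bond to C7 as the double bond C1-C7. The optimised structure has C2-C1 at 2.28 Å and C6-C7 at 2.86 Å at the transition state. The new ring closes with C2-C1 measuring 1.51 Å at the product end of the path and C6-C7 measuring 1.58 Å. In terms of bonding, the saddle point carries C2-C1 with a bond order of 0.28 at the transition state and C6-C7 with a bond order of 0.10. C2-C1 has made 25% of its change in bond order, and C6-C7 has made 9% of its change in bond order. Along the path C6-C7 lags behind C2-C1. Of the bonds already present in the partners, the same structure has C1-C7 with a bond order of 1.52 at the transition state and N5-C6 with a bond order of 1.55. Along the path the bonds change in one stage, and this is an early transition state.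

Which partner gives electrons on the way to this point? In the calculation, partner A has given up 0.22 e of charge at the transition state, and partner B has taken up 0.22 e of charge at the transition state. At the reacting end of partner A, the charge runs from -0.19 e on C2 at the reactant end of the path to -0.09 e on C2 at the transition state.

How high is the climb, and where does the step end? The level is ωB97X-D/def2-SVP//B3LYP-D3(BJ)/def2-SVP in the gas phase, the energies are given in electronic energy and a barrier is counted from the complex of the two partners, unless something else is named. The calculation gives a barrier that comes to 4.0 kcal/mol above the complex of the two partners, in electronic energy at ωB97X-D/def2-SVP//B3LYP-D3(BJ)/def2-SVP in the gas phase. The computed path ends with a reaction energy of -70.7 kcal/mol between the minima at the two ends of the path, in electronic energy at ωB97X-D/def2-SVP//B3LYP-D3(BJ)/def2-SVP in the gas phase.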